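`COC(=O)O[C:8](=[CH:10]/[CH:3]=[CH2:7])/[CH:6]=[CH:1]\[CH3:4]`

The drawing shows an open chain of seven carbons, running C4, C1, C6, C8, C10, C3, C7, with three double bonds: C1 to C6, C8 to C10 and C3 to C7. C4 is a methyl carbon at one end of the chain and carries H4. C7 is a methylene end at the other. C8, the middle carbon of the chain, bears the oxygen of a methyl carbonate group, and this group stays on C8 on both sides of the arrow. The step is drawn as `COC(=O)O[C:8](=[CH:10]/[CH:3]=[CH2:7])/[CH:6]=[CH:1]\[CH3:4]>>COC(=O)O[C:8](/[CH:10]=[CH:3]\[CH3:7])=[CH:6]/[CH:1]=[CH2:4]`. The step drawn here, read from left to right, is a [1,7]-sigmatropic hydrogen shift. Reading across the arrow, H4-C4 breaks and H4-C7 forms. C4-C1, C6-C8 and C10-C3 each rise to a double bond, and C1-C6, C8-C10 and C3-C7 each drop to a single bond. C7 ends up as the methyl carbon and C4 as the methylene end. Stripped of its labels, the right side is the same structure as the left side.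

How high is the barrier of this step, and from which starting point is it counted? What does each level of theory give for the same saddle point? And where does the step lead, given that both ends share one plain structure? Barriers are counted from the reactant at its lowest located minimum; unless something else is named they are given in electronic energy, in the gas phase, at ωB97M-V/def2-TZVP//B3LYP-D3(BJ)/def2-SVP. The step faces a barrier of 27.0 kcal/mol in electronic energy above the reactant at its lowest located minimum at ωB97M-V/def2-TZVP//B3LYP-D3(BJ)/def2-SVP in the gas phase. The path itself opens at a minimum of its own, which gives the count a second starting point. From there the same saddle point has a barrier of 22.0 kcal/mol in electronic energy above the minimum at the reactant end of the path at ωB97M-V/def2-TZVP//B3LYP-D3(BJ)/def2-SVP in the gas phase.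

The next question concerns the level of theory. With the saddle point and the minima on both sides kept as optimised at B3LYP-D3(BJ)/def2-SVP, the barrier in electronic energy above the reactant at its lowest located minimum in the gas phase comes to 21.4 kcal/mol at B3LYP-D3(BJ)/def2-SVP, 22.8 kcal/mol at B3LYP-D3(BJ)/def2-TZVP, 19.5 kcal/mol at PBE0-D3(BJ)/def2-SVP, 24.8 kcal/mol at ωB97X-D/def2-TZVP and 27.0 kcal/mol at ωB97M-V/def2-TZVP. Each of these levels can also be set against the level at which the geometries were optimised. Going from B3LYP-D3(BJ)/def2-SVP to B3LYP-D3(BJ)/def2-TZVP//B3LYP-D3(BJ)/def2-SVP, in electronic energy in the gas phase, raises the barrier, counted from the reactant at its lowest located minimum, by 1.4 kcal/mol. In a second comparison, going from B3LYP-D3(BJ)/def2-SVP to PBE0-D3(BJ)/def2-SVP//B3LYP-D3(BJ)/def2-SVP, in electronic energy in the gas phase, lowers the barrier, counted from the reactant at its lowest located minimum, by 1.9 kcal/mol. In a third, going from B3LYP-D3(BJ)/def2-SVP to ωB97X-D/def2-TZVP//B3LYP-D3(BJ)/def2-SVP, in electronic energy in the gas phase, raises the barrier, counted from the reactant at its lowest located minimum, by 3.4 kcal/mol.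

The remaining question is where the step leads. The step has a reaction energy in electronic energy between the minima at the two ends of the path at B3LYP-D3(BJ)/def2-SVP in the gas phase that comes to -1.5 kcal/mol. It also has a reaction energy in electronic energy between the minima at the two ends of the path at ωB97M-V/def2-TZVP//B3LYP-D3(BJ)/def2-SVP in the gas phase that comes to -2.1 kcal/mol.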